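`[O-]/C=[CH:7]/[NH+:2]=[CH2:1].[CH4:4]`

The bonds to be made are C1-C4 and C7-H4, and the bond to be broken is C4-H4, in the step `[O-]/C=[CH:7]/[NH+:2]=[CH2:1].[CH4:4]>>O=C[CH2:7][NH:2][CH2:1][CH3:4]`. C1-N2 drops to a single bond, and so does the double bond between C7 and the oxygen-bearing carbon. Read from the structures, the carbon C4 of methane ends up on C1, the methylene end of `[CH2:1]=[NH+:2]/[CH:7]=C/[O-]`, and the hydrogen H4 ends up on C7, the carbon bonded to N2. The reactant `[CH2:1]=[NH+:2]/[CH:7]=C/[O-]` carries a positive charge on N2 and a negative charge on oxygen. The product `CCNCC=O` carries no formal charge and has a carbon-oxygen double bond at the end of its chain.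

The saddle point of this step and the minima on both sides were optimised at B3LYP-D3(BJ)/def2-SVP. Every other level in this account is a single point on those geometries. What does the barrier come to at the geometry's own level? Unless something else is named, an energy here is an electronic energy at B3LYP-D3(BJ)/def2-SVP in the gas phase, and a barrier is counted from the separated molecules. For this step the calculation gives a 46.4 kcal/mol barrier in electronic energy above the separated molecules at B3LYP-D3(BJ)/def2-SVP in the gas phase.

A barrier belongs to the level that produced it, and two further levels remain to be set beside this one. What does the barrier come to at B3LYP/def2-SVP, which keeps the basis set of the geometry's own level? This single point gives a 50.6 kcal/mol barrier in electronic energy above the separated molecules at B3LYP/def2-SVP//B3LYP-D3(BJ)/def2-SVP in the gas phase. Going from B3LYP-D3(BJ)/def2-SVP to B3LYP/def2-SVP//B3LYP-D3(BJ)/def2-SVP, in electronic energy in the gas phase, raises the barrier, counted from the separated molecules, by 4.2 kcal/mol.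

That leaves ωB97M-V/def2-TZVP, which brings another functional and another basis set. What does the barrier come to there? The energies on the optimised structures amount to a 45.6 kcal/mol barrier in electronic energy above the separated molecules at ωB97M-V/def2-TZVP//B3LYP-D3(BJ)/def2-SVP in the gas phase. Going from B3LYP-D3(BJ)/def2-SVP to ωB97M-V/def2-TZVP//B3LYP-D3(BJ)/def2-SVP, in electronic energy in the gas phase, moves the barrier, counted from the separated molecules, by 0.8 kcal/mol, which counts as about the same.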